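On the drawing `Clc1ccccc1[C:5]#[N+:6][O-:1].C[C:2]#[C:3]Br>>C[c:2]1[c:5](-c2ccccc2Cl)[n:6][o:1][c:3]1Br` two bonds have to be made, C5-C2 and O1-C3, and none is drawn as cut. C5 is the carbon that carries the chlorophenyl ring, C2 carries the methyl group, and C3 carries the bromine. The C5-N6 triple bond and the C2-C3 triple bond turn into bonds of the new ring. C2, C3, O1, N6 and C5 make up that five-membered ring in the product. The step drawn here, read from left to right, is a 1,3-dipolar cycloaddition of a nitrile oxide to an alkyne.

Anyone planning this step has two plain questions. How high is the barrier between these two molecules and the ring? And how far does that number differ from one level to another? The calculation located the saddle point and the minima on both sides at B3LYP-D3(BJ)/def2-SVP in the gas phase, and at that saddle point the reacting atoms form a ring of five atoms. Every other level here is a single point on those same geometries, which I leave untouched while I change the method, one name at a time.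

Unless something else is named, an energy here is an electronic energy at B3LYP-D3(BJ)/def2-SVP in the gas phase and a barrier is counted from the separated molecules. The step then has a barrier of 13.4 kcal/mol above the separated molecules, in electronic energy at B3LYP-D3(BJ)/def2-SVP in the gas phase. Over the whole step the calculation places a reaction energy that comes to -79.7 kcal/mol between the separate, relaxed molecules of the two sides, in electronic energy at B3LYP-D3(BJ)/def2-SVP in the gas phase.

Start with the level that keeps the basis set. Here the step has a barrier of 21.6 kcal/mol above the separated molecules, in electronic energy at B3LYP/def2-SVP//B3LYP-D3(BJ)/def2-SVP in the gas phase. In electronic energy in the gas phase, the change from B3LYP-D3(BJ)/def2-SVP to B3LYP/def2-SVP//B3LYP-D3(BJ)/def2-SVP raises the barrier, counted from the separated molecules, by 8.2 kcal/mol. The step as drawn carries a reaction energy that comes to -71.2 kcal/mol between the separate, relaxed molecules of the two sides, in electronic energy at B3LYP/def2-SVP//B3LYP-D3(BJ)/def2-SVP in the gas phase.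

What happens when only the basis set is swapped? The saddle point now stands at a barrier of 11.9 kcal/mol above the separated molecules, in electronic energy at B3LYP-D3(BJ)/6-31G(d)//B3LYP-D3(BJ)/def2-SVP in the gas phase. In electronic energy in the gas phase, the change from B3LYP-D3(BJ)/def2-SVP to B3LYP-D3(BJ)/6-31G(d)//B3LYP-D3(BJ)/def2-SVP lowers the barrier, counted from the separated molecules, by 1.5 kcal/mol. Across the step I read a reaction energy that comes to -84.0 kcal/mol between the separate, relaxed molecules of the two sides, in electronic energy at B3LYP-D3(BJ)/6-31G(d)//B3LYP-D3(BJ)/def2-SVP in the gas phase.

The next name stays on that same basis set. The calculation has a barrier of 17.6 kcal/mol above the separated molecules, in electronic energy at M06-2X/6-31G(d)//B3LYP-D3(BJ)/def2-SVP in the gas phase. In electronic energy in the gas phase, the change from B3LYP-D3(BJ)/def2-SVP to M06-2X/6-31G(d)//B3LYP-D3(BJ)/def2-SVP raises the barrier, counted from the separated molecules, by 4.2 kcal/mol. For the step as a whole there is a reaction energy that comes to -87.2 kcal/mol between the separate, relaxed molecules of the two sides, in electronic energy at M06-2X/6-31G(d)//B3LYP-D3(BJ)/def2-SVP in the gas phase.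

The remaining two levels share one basis set. Taking them one after the other, the first brings a barrier of 16.2 kcal/mol above the separated molecules, in electronic energy at PBE0-D3(BJ)/def2-TZVP//B3LYP-D3(BJ)/def2-SVP in the gas phase. In electronic energy in the gas phase, the change from B3LYP-D3(BJ)/def2-SVP to PBE0-D3(BJ)/def2-TZVP//B3LYP-D3(BJ)/def2-SVP raises the barrier, counted from the separated molecules, by 2.8 kcal/mol. The step as drawn comes with a reaction energy that comes to -83.3 kcal/mol between the separate, relaxed molecules of the two sides, in electronic energy at PBE0-D3(BJ)/def2-TZVP//B3LYP-D3(BJ)/def2-SVP in the gas phase.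

The second, the final name on my list, brings a barrier of 17.3 kcal/mol above the separated molecules, in electronic energy at ωB97M-V/def2-TZVP//B3LYP-D3(BJ)/def2-SVP in the gas phase. The whole step carries a reaction energy that comes to -84.9 kcal/mol between the separate, relaxed molecules of the two sides, in electronic energy at ωB97M-V/def2-TZVP//B3LYP-D3(BJ)/def2-SVP in the gas phase. In electronic energy in the gas phase, the change from B3LYP-D3(BJ)/def2-SVP to ωB97M-V/def2-TZVP//B3LYP-D3(BJ)/def2-SVP raises the barrier, counted from the separated molecules, by 3.9 kcal/mol.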